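`CC[C@@:8]1(C2CC2)[CH2:7][C:6](=O)[O:5]1`

Let us take our time with this pair. Both molecules on the board have a four-membered ring with a carbonyl group on it. Walking round the ring, we meet C8, then the methylene carbon C7, then the carbonyl carbon C6, then O5, which closes back onto C8. C8 carries an ethyl group and one further group, and that further group is the one thing we have changed: cyclopropyl in `CC[C@@:8]1(C2CC2)[CH2:7][C:6](=O)[O:5]1`, 2-furyl in `CC[C@@:8]1(c2ccco2)[CH2:7][C:6](=O)[O:5]1`. Now the bonds. C8-O5 breaks and C7-C6 breaks in the same step, carbon dioxide leaves, and the alkene `[CH2:7]=[C:8](CC)C1CC1` or `[CH2:7]=[C:8](CC)c1ccco1` stays behind. C7-C8 rises to a double bond, and O5-C6 rises to a double bond. The varied group therefore sits directly on an atom that loses a bond.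

What would one expect from these structures alone? The forecaster reasoned that positive charge would build on C8 while C8-O5 stretched. It reasoned that the group on C8 would then govern the barrier through its support for that cation-like centre. A 2-furyl ring should conjugate directly with C8 through its oxygen lone pair and its π system, and it should also conjugate with the new alkene. The cyclopropyl group was expected to donate through its bent ring bonds and to give weaker support than the 2-furyl ring. The forecaster expected the 2-furyl member to have the lower barrier, and it guessed a definite size for the gap.

Now the calculation. Unless something else is named, an energy here is an electronic energy at ωB97M-V/def2-TZVP on geometries from B3LYP-D3(BJ)/def2-SVP in the gas phase, and a barrier is counted from the reactant at its lowest located minimum. The blind forecast that the 2-furyl member would have the lower barrier holds: the barrier in electronic energy above the reactant at its lowest located minimum at ωB97M-V/def2-TZVP//B3LYP-D3(BJ)/def2-SVP in the gas phase for the cyclopropyl member, 35.6 kcal/mol, is higher than that for the 2-furyl member, 33.3 kcal/mol. Then the margin. The blind forecast of 4.0 kcal/mol for the gap by which the 2-furyl member would lie below the other, both barriers taken in electronic energy above the reactant at its lowest located minimum at ωB97M-V/def2-TZVP//B3LYP-D3(BJ)/def2-SVP in the gas phase, came out 1.7 kcal/mol too large, which counts as a hit. Reading from one member to the other, the barrier in electronic energy above the reactant at its lowest located minimum at ωB97M-V/def2-TZVP//B3LYP-D3(BJ)/def2-SVP in the gas phase of the 2-furyl member lies 2.3 kcal/mol below that of the cyclopropyl member.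

By bond order is meant the Wiberg bond order in the IAO basis, by charge the IAO charge, at B3LYP-D3(BJ)/def2-SVP. We now look at each transition state, one bond at a time. The change sits on C8, and the bonds to ask about are C8-O5 and C7-C6. At the transition state of the cyclopropyl member, C7-C6 is less advanced than C8-O5, and at the transition state of the 2-furyl member, C8-O5 is further along than C7-C6. How evenly do the two bonds change? The synchronicity at the transition state of the cyclopropyl member, 0.56, is larger than that at the transition state of the 2-furyl member, 0.47. What charge sits on C8 itself? The charge on C8 at the transition state of the cyclopropyl member, 0.26 e, is more positive than that at the transition state of the 2-furyl member, 0.20 e. For the remaining quantities, the two members are about the same in the mean share of their change in bond order that the two breaking bonds have made, the charge on C7, the charge on O5 and the charge on C6, all at the transition state. Along the path, the transition state is central in both members.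

Where does the step end? The reaction energy in electronic energy between the separate, relaxed molecules of the two sides at ωB97M-V/def2-TZVP//B3LYP-D3(BJ)/def2-SVP in the gas phase for the 2-furyl member, -8.8 kcal/mol, is lower than that for the cyclopropyl member, -3.9 kcal/mol. One more pair of barriers goes on the board. The barrier in electronic energy above the reactant at its lowest located minimum at B3LYP-D3(BJ)/def2-SVP in the gas phase for the cyclopropyl member, 31.4 kcal/mol, is higher than that for the 2-furyl member, 25.3 kcal/mol.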